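`CC(=O)[CH:8]=[N+:7]=[N-:3].CS/[CH:6]=[CH:5]/C`

Student: If I quote a barrier for this cycloaddition, how far does the number depend on the level that I name with it?

Tutor: Begin with the bonds. Two new bonds form: C8-C6 forms between the carbon end of `CC(=O)[CH:8]=[N+:7]=[N-:3]` and the sulfur-bearing carbon of `C/[CH:5]=[CH:6]/SC`, and N3-C5 forms between the terminal nitrogen and the methyl-bearing carbon. Inside the partners, C8-N7 drops to a single bond, and C6-C5 drops to a single bond as well. The product `CS[C@@H]1[C@@H](C)N=N[C@H]1C(C)=O` is a ring of five members that holds both carbons of the former alkene. With labels the whole step is `CC(=O)[CH:8]=[N+:7]=[N-:3].CS/[CH:6]=[CH:5]/C>>CS[C@H:6]1[C@H:8](C(C)=O)[N:7]=[N:3][C@@H:5]1C`. At the saddle point the reacting atoms C8, N7, N3, C5 and C6 form a ring of five atoms, and the acetyl carbonyl group is s-trans to the reacting C8-N7 double bond.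

Now the energies need a convention, and here it is: the level is B3LYP-D3(BJ)/def2-SVP in the gas phase and the energies are given in electronic energy, unless something else is named; a barrier is counted from the separated molecules. The saddle point and the minima on both sides were optimised at that level; every other level is a single point on those geometries. How high is the climb at the geometry's own level? The optimised structures give a 14.3 kcal/mol barrier in electronic energy above the separated molecules at B3LYP-D3(BJ)/def2-SVP in the gas phase. On the far side stands a reaction energy in electronic energy between the separate, relaxed molecules of the two sides at B3LYP-D3(BJ)/def2-SVP in the gas phase that comes to -27.8 kcal/mol.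

What does each of the other levels say of the same saddle point? Take them by name, one after another. The next one yields a 22.9 kcal/mol barrier in electronic energy above the separated molecules at B3LYP/6-31G(d)//B3LYP-D3(BJ)/def2-SVP in the gas phase. Against the geometry's own level, in electronic energy in the gas phase, the change from B3LYP-D3(BJ)/def2-SVP to B3LYP/6-31G(d)//B3LYP-D3(BJ)/def2-SVP raises the barrier, counted from the separated molecules, by 8.7 kcal/mol. Its companion number is a reaction energy in electronic energy between the separate, relaxed molecules of the two sides at B3LYP/6-31G(d)//B3LYP-D3(BJ)/def2-SVP in the gas phase that comes to -21.3 kcal/mol.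

Then comes a 13.8 kcal/mol barrier in electronic energy above the separated molecules at PBE0-D3(BJ)/def2-SVP//B3LYP-D3(BJ)/def2-SVP in the gas phase. Here, in electronic energy in the gas phase, the change from B3LYP-D3(BJ)/def2-SVP to PBE0-D3(BJ)/def2-SVP//B3LYP-D3(BJ)/def2-SVP moves the barrier, counted from the separated molecules, by 0.5 kcal/mol, which counts as about the same.

A further single point returns an 18.3 kcal/mol barrier in electronic energy above the separated molecules at M06-2X/6-311+G(d,p)//B3LYP-D3(BJ)/def2-SVP in the gas phase. For this one, in electronic energy in the gas phase, the change from B3LYP-D3(BJ)/def2-SVP to M06-2X/6-311+G(d,p)//B3LYP-D3(BJ)/def2-SVP raises the barrier, counted from the separated molecules, by 4.0 kcal/mol.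

One level remains, and it has a 19.6 kcal/mol barrier in electronic energy above the separated molecules at ωB97M-V/def2-TZVP//B3LYP-D3(BJ)/def2-SVP in the gas phase. As for its distance from where we began, in electronic energy in the gas phase, the change from B3LYP-D3(BJ)/def2-SVP to ωB97M-V/def2-TZVP//B3LYP-D3(BJ)/def2-SVP raises the barrier, counted from the separated molecules, by 5.4 kcal/mol.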